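Begin with the drawing, and trust nothing else yet: `C[C:6]#[N+:3][CH2-:9].CCC(=O)[C:5](C)=[CH2:8]>>CCC(=O)[C@@:5]1(C)[C:6](C)=[N:3][CH2:9][CH2:8]1`. In the molecule on the left C6 carries a methyl group and is joined to N3, which bears the formal positive charge; N3 is joined in turn to C9, a methylene end with the formal negative charge. In the molecule on the right C5 carries a methyl group and a propanoyl group, whose carbonyl carbon is bonded directly to C5, and C5 is doubly bonded to C8, a terminal methylene.

Now compare the two sides. In the product C6 is bonded to C5 and C9 to C8, and C5 holds four carbon neighbours: its methyl group, the carbonyl carbon, C6 and C8. C6 keeps its methyl group and is doubly bonded to N3. Two bonds form, C6-C5 and C9-C8, and C5-C8 drops to a single bond. The product as drawn holds a five-membered ring with one nitrogen in it.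

The step drawn here, read from left to right, is a 1,3-dipolar cycloaddition of a nitrile ylide to an alkene.

Distances and energies have to come from the calculation. Unless the sentence names something else, read every energy as electronic energy at B3LYP-D3(BJ)/def2-SVP in the gas phase and every barrier as measured from the complex of the two partners. By bond order is meant the Wiberg bond order in the IAO basis, by charge the IAO charge.

How far apart do C6 and C5 stand, and C9 and C8, at a point on the climb? At 25% of the stretch of the path in which the bonds change, the electronic energy at B3LYP-D3(BJ)/def2-SVP in the gas phase is 3.5 kcal/mol above the complex of the two partners, with C6-C5 at 2.61 Å (bond order 0.08), C9-C8 at 2.63 Å (0.17).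

Where on the path does the transition state lie? The transition state lies at 34% of the stretch of the path in which the bonds change. How high does it stand? The calculation gives a 4.0 kcal/mol barrier in electronic energy above the complex of the two partners at B3LYP-D3(BJ)/def2-SVP in the gas phase. Beside it stands a 5.9 kcal/mol barrier in electronic energy above the complex of the two partners at ωB97M-V/def2-TZVP//B3LYP-D3(BJ)/def2-SVP in the gas phase.

At the transition state the shape is s-trans: the non-reacting carbonyl group on C5 has its oxygen on the side of its bond to C5 away from the double bond C5-C8. How far have the forming bonds come at that saddle point, counted in bond order? At the transition state the two forming bonds stand, on average, at 20% of their change in bond order; under 40% counts as early and over 60% as late, so it is early; the per cent of the stretch measures something else, the place on the way. Along the path the bonds change in one stage.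

C5 and C8 remain to be inspected, and with them C6 and C9. What do C6-C5 and C9-C8 look like near the far end of the stretch? At 98% of the stretch of the path in which the bonds change, the electronic energy at B3LYP-D3(BJ)/def2-SVP in the gas phase is 48.9 kcal/mol below the complex of the two partners, with C6-C5 at 1.70 Å (bond order 0.84), C9-C8 at 1.56 Å (0.98). From the point at 98% of that stretch the energy has 11.9 kcal/mol yet to fall to the minimum at the product end of the path. The calculation's balance for the step is a -60.8 kcal/mol reaction energy in electronic energy between the minima at the two ends of the path at B3LYP-D3(BJ)/def2-SVP in the gas phase. On the same geometries the more reliable ωB97M-V/def2-TZVP gives this step a reaction energy of -69.7 kcal/mol.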